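The question: for the step `C[CH:3]=[CH2:7].C=C(C)/[C:6](=[N:5]/[H])[CH:1]=O>>C=C(C)[C:6]#[N:5].C[CH:3]([CH:1]=O)[CH3:7]`, how high is the barrier and what does the transition state look like?

The forecaster could see the structures, the bonds that change, the level and the medium; it could see no number of the calculation. Partner A is `[H]/[N:5]=[C:6](\[CH:1]=O)C(=C)C`, which bears C1, N5, C6 and H5, and partner B is `[CH2:7]=[CH:3]C`, which bears C3 and C7. The drawn structures say what must happen. C3-C1 and C7-H5 form, H5-N5 and C1-C6 break, C6-N5 rises to a triple bond and C3-C7 drops to a single bond. The reacting atoms C3, C7, H5, N5, C6 and C1 form a ring of six atoms at the transition state.

The forecaster reasoned that the strong triple bond should make the step exothermic. It reasoned that the breaking of C1-C6 and H5-N5 and the loss of the alkene's pi bond should all cost energy. The forecaster thought that partner B would offer no strong push. It expected the methyl group on C3 and the unsaturated group on C6 to help only a little. The forecaster inferred one figure for the barrier from these points. For the geometry, the forecaster reasoned that the transferring hydrogen should stand about midway between N5 and C7. It expected the heavy-atom bond C3-C1 to be still a long contact at the saddle point. The forecaster concluded that the transition state should be central, because the step should release energy and yet need much reorganization of bonds before the nitrile forms.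

Now the calculation. For its energies, barriers are counted from the separated molecules; unless something else is named they are given in electronic energy, in the gas phase, at B3LYP-D3(BJ)/def2-SVP. The climb comes out as a 57.6 kcal/mol barrier in electronic energy above the separated molecules at M06-2X/def2-TZVP//B3LYP-D3(BJ)/def2-SVP in the gas phase. Next stands a 59.2 kcal/mol barrier in electronic energy above the separated molecules at ωB97M-V/def2-TZVP//B3LYP-D3(BJ)/def2-SVP in the gas phase. The third figure is a 49.3 kcal/mol barrier in electronic energy above the separated molecules at B3LYP-D3(BJ)/def2-SVP in the gas phase, and the blind forecast of 38.0 kcal/mol for the barrier in electronic energy above the separated molecules at B3LYP-D3(BJ)/def2-SVP in the gas phase came out 11.3 kcal/mol too low.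

What does the saddle point cost each partner? The electronic distortion energy of partner B at B3LYP-D3(BJ)/def2-SVP in the gas phase, 32.8 kcal/mol, is smaller than that of partner A, 49.8 kcal/mol. Against that cost stands an electronic interaction energy of -33.2 kcal/mol between the two distorted partners at the transition state at B3LYP-D3(BJ)/def2-SVP in the gas phase. Which pair of frontier orbitals lies closest? The gap from the HOMO of partner A to the LUMO of partner B at B3LYP-D3(BJ)/def2-SVP, 7.5 eV, is larger than the gap from the HOMO of partner B to the LUMO of partner A at B3LYP-D3(BJ)/def2-SVP, 4.5 eV. For what comes next, by bond order is meant the Wiberg bond order in the IAO basis, by charge the IAO charge. As for charge between the partners, partner B has given up 0.08 e of charge at the transition state, and partner A has taken up 0.08 e of charge at the transition state.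

Now the geometry, beginning with the new bonds in their finished form: the product has C7-H5 measuring 1.10 Å at the product end of the path and C3-C1 measuring 1.51 Å. The optimised saddle point has C7-H5 measuring 1.44 Å at the transition state. The forecast of 1.45 Å for C7-H5 came out 0.01 Å too long, which counts as a hit. For the new carbon-carbon bond, the same structure has C3-C1 measuring 1.70 Å; the forecast of 2.15 Å for C3-C1 came out 0.45 Å too long. On the breaking side, the starting structure has H5-N5 measuring 1.03 Å at the reactant end of the path and C1-C6 measuring 1.52 Å. The saddle point has H5-N5 measuring 1.18 Å at the transition state and C1-C6 measuring 1.72 Å.

How far has each bond come? For the bonds being made, C3-C1 has made 73% of its change in bond order, and C7-H5 has made 34% of its change in bond order. For the bonds being broken, H5-N5 has made 35% of its change in bond order, and C1-C6 has made 33% of its change in bond order. On average the four forming and breaking bonds stand at 44% of their change in bond order, with a synchronicity of 0.78 at the transition state. The path runs in one stage, and the blind forecast that the transition state would be central holds: this is a central transition state.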